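In `COc1ccc([SiH2:9][CH2:4]/[CH:7]=[CH:5]/C)cc1>>COc1ccc([SiH2:9][C@H:5](C)[CH:7]=[CH2:4])cc1`, Si9-C5 has to form and Si9-C4 has to break. I read the left side now. Si9 carries two hydrogens, an aryl ring and C4. The ring has a methoxy group opposite Si9. C4 is a methylene carbon joined to C7. C7 is double-bonded to C5, and C5 carries a methyl group. The left side draws that double bond as trans.

Now the right side. Si9 keeps its two hydrogens and its ring, but its carbon partner is C5. C5 carries the methyl group, a hydrogen and C7, and it is drawn with a defined configuration. C7 is double-bonded to C4, which is now a terminal methylene carbon. The carbon chain changes in the drawing too. C4-C7 rises to a double bond. C7-C5 drops to a single bond.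

The step drawn here, read from left to right, is a 1,3-silyl shift of an allylsilane.

I have three carbons in play: C4, C7 and C5. C7 stands between the other two. Si9 starts on one end of that chain and finishes on the other end. That is the whole task, and I have it clear.

I fix my terms now, ahead of any height. The level is B3LYP-D3(BJ)/def2-SVP in the gas phase and the energies are given in electronic energy, unless something else is named; a barrier is counted from the minimum at the reactant end of the path. The bond orders are of Wiberg's kind, in the IAO basis.

I look at the two bonds to silicon, Si9-C5 and Si9-C4. At 50% of the stretch of the path in which the bonds change the electronic energy at B3LYP-D3(BJ)/def2-SVP in the gas phase is 47.9 kcal/mol above the minimum at the reactant end of the path, with Si9-C5 at 2.32 Å (bond order 0.27), Si9-C4 at 2.33 Å (0.27).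

Where does the transition state lie? The transition state lies at 51% of the stretch of the path in which the bonds change. Judged by how far the bond changes have come, the transition state is central. The path runs in one stage.

How high is the barrier? The calculation gives a barrier of 47.9 kcal/mol in electronic energy above the minimum at the reactant end of the path at B3LYP-D3(BJ)/def2-SVP in the gas phase. Beside it stands a barrier of 45.4 kcal/mol in electronic energy above the minimum at the reactant end of the path at ωB97M-V/def2-TZVP//B3LYP-D3(BJ)/def2-SVP in the gas phase.

C4 is the atom that Si9 leaves, and C5 is the atom that Si9 joins. I stay with Si9-C5 and Si9-C4 and move along the path. At 98% of the stretch of the path in which the bonds change the electronic energy at B3LYP-D3(BJ)/def2-SVP in the gas phase is 24.3 kcal/mol above the minimum at the reactant end of the path, with Si9-C5 at 1.97 Å (bond order 0.78), Si9-C4 at 2.84 Å (0.05). At 98% of that stretch the path is not yet at its end: the energy there lies 21.1 kcal/mol above the minimum at the product end of the path. I close with a reaction energy in electronic energy between the minima at the two ends of the path at B3LYP-D3(BJ)/def2-SVP in the gas phase that comes to 3.2 kcal/mol.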